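`C/[CH:3]=[CH:8]/[CH2:5][O:4]/[CH:6]=[CH:2]\c1ccccc1F`

The ring to keep in view runs through six atoms, C3, C8, C5, O4, C6 and C2, and the step as drawn is `C/[CH:3]=[CH:8]/[CH2:5][O:4]/[CH:6]=[CH:2]\c1ccccc1F>>C[C@@H:3]([CH:8]=[CH2:5])[C@H:2](c1ccccc1F)[CH:6]=[O:4]`. In the reactant this stretch is an open chain: C3 carries the methyl group, C2 carries the fluorinated benzene ring, and O4 links C5 to C6. C3 and C2 are its two ends. C2-C3 forms and O4-C5 breaks. C6-O4 rises to a double bond, and so does C5-C8, while C2-C6 and C8-C3 each drop to a single bond. C6 ends up as an aldehyde carbon, and C5 as the methylene end of a vinyl group on C3. The step drawn here, read from left to right, is a Claisen-type [3,3]-sigmatropic rearrangement of an allyl vinyl or allyl aryl ether, sulfide or amine. In the calculation the six atoms form a chair at the saddle point.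

Open questions for later me: how high is that saddle point, and how far does the number move with the kind of energy, with the level and with the medium? Where does the step end?

Convention for these notes: unless the sentence names something else, read every energy as electronic energy at ωB97M-V/def2-TZVP on geometries from B3LYP-D3(BJ)/def2-SVP in the gas phase and every barrier as measured from the reactant at its lowest located minimum. The starting value is a 28.8 kcal/mol barrier above the reactant at its lowest located minimum, in electronic energy at ωB97M-V/def2-TZVP//B3LYP-D3(BJ)/def2-SVP in the gas phase.

Now the kinds of energy, one at a time. Zero-point energy is the vibrational energy that a molecule keeps even in its lowest vibrational state. With that term included, the climb comes out as a 27.6 kcal/mol barrier above the reactant at its lowest located minimum, in electronic energy with zero-point energy at ωB97M-V/def2-TZVP//B3LYP-D3(BJ)/def2-SVP in the gas phase.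

Enthalpy gives a 27.0 kcal/mol barrier above the reactant at its lowest located minimum, in enthalpy at ωB97M-V/def2-TZVP//B3LYP-D3(BJ)/def2-SVP in the gas phase.

Next comes a 30.0 kcal/mol barrier above the reactant at its lowest located minimum, in free energy (harmonic, 1 atm) at ωB97M-V/def2-TZVP//B3LYP-D3(BJ)/def2-SVP in the gas phase.

Treating the low modes after Grimme gives a 29.0 kcal/mol barrier above the reactant at its lowest located minimum, in free energy (low modes after Grimme, 1 atm) at ωB97M-V/def2-TZVP//B3LYP-D3(BJ)/def2-SVP in the gas phase.

The standard state is the remaining switch. The harmonic treatment then gives a 30.0 kcal/mol barrier above the reactant at its lowest located minimum, in free energy (harmonic, 1 M) at ωB97M-V/def2-TZVP//B3LYP-D3(BJ)/def2-SVP in the gas phase.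

Next, the same geometries with other levels on top. With the saddle point and the minima on both sides kept as optimised at B3LYP-D3(BJ)/def2-SVP, the barrier in electronic energy above the reactant at its lowest located minimum in the gas phase comes to 22.2 kcal/mol at B3LYP-D3(BJ)/def2-SVP, 27.3 kcal/mol at ωB97X-D/6-311+G(d,p), 29.6 kcal/mol at ωB97X-D/def2-SVP, 29.0 kcal/mol at ωB97X-D/def2-TZVP and 28.8 kcal/mol at ωB97M-V/def2-TZVP. Taking one of them by itself, going from B3LYP-D3(BJ)/def2-SVP to ωB97X-D/def2-TZVP//B3LYP-D3(BJ)/def2-SVP, in electronic energy in the gas phase, raises the barrier, counted from the reactant at its lowest located minimum, by 6.8 kcal/mol.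

The medium comes last. The barrier, counted from the reactant at its lowest located minimum, moves by 0.2 kcal/mol on the way from the gas phase into the SMD (solvation model based on density) continuum model of acetonitrile, at B3LYP-D3(BJ)/def2-SVP, in electronic energy: the two values count as about the same. For the other solvent, the barrier, counted from the reactant at its lowest located minimum, moves by 0.4 kcal/mol on the way from the gas phase into the SMD (solvation model based on density) continuum model of toluene, at B3LYP-D3(BJ)/def2-SVP, in electronic energy: the two values count as about the same.

Where does the step lead? The path ends with a reaction energy of -15.4 kcal/mol between the minima at the two ends of the path, in electronic energy at ωB97M-V/def2-TZVP//B3LYP-D3(BJ)/def2-SVP in the gas phase. The geometry level gives a reaction energy of -12.8 kcal/mol between the minima at the two ends of the path, in electronic energy at B3LYP-D3(BJ)/def2-SVP in the gas phase.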